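`C[C@@H:9]1[C:3](=O)[O:4][CH2:8]1`

Bonds to track in this step: C9-C8 breaks and O4-C3 breaks. That takes apart the ring of `C[C@@H:9]1[C:3](=O)[O:4][CH2:8]1`, in which C9, C3, O4 and C8 are joined in a cycle, with a methyl group on C9 and the carbonyl oxygen on C3. The two bonds of that cycle that stay, C9-C3 and C8-O4, each go on into a separate product. C9-C3 rises to a double bond in `C[CH:9]=[C:3]=O`. C8-O4 rises to a double bond in `[O:4]=[CH2:8]`. One molecule in, two molecules out, and at the saddle point the reacting atoms form a ring of four atoms.

Whole reaction for later reference: `C[C@@H:9]1[C:3](=O)[O:4][CH2:8]1>>C[CH:9]=[C:3]=O.[O:4]=[CH2:8]`.

Geometries: the saddle point and the minima on both sides were optimised at B3LYP-D3(BJ)/def2-SVP, and the other two levels are single points on those structures. Questions for these notes: how high is the barrier at the geometry's own level, what does each of the other two levels give for it, and which way does each shift go? And how does the reaction energy come out at each?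

Convention before any energy: what follows is electronic energy at B3LYP-D3(BJ)/def2-SVP in the gas phase wherever nothing else is named, with each barrier counted from the minimum at the reactant end of the path.

Starting with the geometry's own level, the calculation gives a barrier in electronic energy above the minimum at the reactant end of the path at B3LYP-D3(BJ)/def2-SVP in the gas phase that comes to 56.5 kcal/mol. For the two ends of the path it gives a reaction energy of 31.9 kcal/mol in electronic energy between the minima at the two ends of the path at B3LYP-D3(BJ)/def2-SVP in the gas phase.

Next level, same structures. Here the calculation gives a barrier in electronic energy above the minimum at the reactant end of the path at M06-2X/def2-TZVP//B3LYP-D3(BJ)/def2-SVP in the gas phase that comes to 60.5 kcal/mol. As for the shift, in electronic energy in the gas phase, the change from B3LYP-D3(BJ)/def2-SVP to M06-2X/def2-TZVP//B3LYP-D3(BJ)/def2-SVP raises the barrier, counted from the minimum at the reactant end of the path, by 4.0 kcal/mol. The calculation also gives a reaction energy of 33.2 kcal/mol in electronic energy between the minima at the two ends of the path at M06-2X/def2-TZVP//B3LYP-D3(BJ)/def2-SVP in the gas phase.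

Third level, again as single points. The calculation gives a barrier in electronic energy above the minimum at the reactant end of the path at ωB97M-V/def2-TZVP//B3LYP-D3(BJ)/def2-SVP in the gas phase that comes to 60.7 kcal/mol, and beside it a reaction energy of 34.5 kcal/mol in electronic energy between the minima at the two ends of the path at ωB97M-V/def2-TZVP//B3LYP-D3(BJ)/def2-SVP in the gas phase. As for the shift here, in electronic energy in the gas phase, the change from B3LYP-D3(BJ)/def2-SVP to ωB97M-V/def2-TZVP//B3LYP-D3(BJ)/def2-SVP raises the barrier, counted from the minimum at the reactant end of the path, by 4.2 kcal/mol.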